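The methoxycarbonyl member starts from `COC(=O)[C:9]1=[C:5](C(F)(F)F)[CH2:3][S:7](=O)(=O)[CH2:2]1`, a five-membered ring that holds a sulfonyl group and one carbon-carbon double bond. The 4-methoxyphenyl member starts from `COc1ccc([C:9]2=[C:5](C(F)(F)F)[CH2:3][S:7](=O)(=O)[CH2:2]2)cc1`, the same ring with one group exchanged. Sulfur S7 is bonded to the two methylene carbons C2 and C3, and in this step both C2-S7 and C3-S7 break, which releases sulfur dioxide. C9-C2 and C3-C5 each rise to a double bond, while C5-C9 drops to a single bond. The organic product is thus a diene, `[CH2:2]=[C:9]([C:5](=[CH2:3])C(F)(F)F)C(=O)OC` in the one case and `[CH2:2]=[C:9]([C:5](=[CH2:3])C(F)(F)F)c1ccc(OC)cc1` in the other. C5, bonded to C3, carries a trifluoromethyl group in both members. The varied group stands on C9, an atom that keeps all three of its neighbours and sits directly beside C2, one of the two carbons that lose sulfur.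

One would expect negative charge to build up along the carbon chain as the sulfur dioxide leaves. The forecaster reasoned that the group on C9 would act mainly by how well it delocalized that density and stayed conjugated with the ring double bond. It pictured the methoxycarbonyl group as a small, flat acceptor that could pull density out of the stretching chain throughout. The 4-methoxyphenyl ring was thought to be a donor pushed out of plane beside the trifluoromethyl group, with part of its conjugation lost. It thought that a second acceptor across the double bond would make the transition state easier to reach. The forecaster concluded that the methoxycarbonyl member would have the lower barrier, and it guessed a size for the gap.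

What follows is electronic energy at ωB97M-V/def2-TZVP on geometries from B3LYP-D3(BJ)/def2-SVP in the gas phase wherever nothing else is named, with each barrier counted from the reactant at its lowest located minimum. The blind forecast that the methoxycarbonyl member would have the lower barrier holds: the barrier in electronic energy above the reactant at its lowest located minimum at ωB97M-V/def2-TZVP//B3LYP-D3(BJ)/def2-SVP in the gas phase for the methoxycarbonyl member, 33.2 kcal/mol, is lower than that for the 4-methoxyphenyl member, 35.3 kcal/mol. On the size of the difference, the blind forecast of 2.0 kcal/mol for the gap by which the methoxycarbonyl member would lie below the other, both barriers taken in electronic energy above the reactant at its lowest located minimum at ωB97M-V/def2-TZVP//B3LYP-D3(BJ)/def2-SVP in the gas phase, came out 0.1 kcal/mol too small, which counts as a hit. Set out from one member to the other, the barrier in electronic energy above the reactant at its lowest located minimum at ωB97M-V/def2-TZVP//B3LYP-D3(BJ)/def2-SVP in the gas phase of the 4-methoxyphenyl member lies 2.1 kcal/mol above that of the methoxycarbonyl member.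

The transition states come next. The bond orders are of Wiberg's kind, in the IAO basis and the charges are IAO charges, at B3LYP-D3(BJ)/def2-SVP. The varied group stands on the neighbour of C2. The bond to ask about now is therefore C2-S7. At the saddle point, C2-S7 at the transition state of the 4-methoxyphenyl member, 2.15 Å, is shorter than that bond at the transition state of the methoxycarbonyl member, 2.27 Å. The second breaking bond lies across the sulfur atom: C3-S7 at the transition state of the methoxycarbonyl member, 2.40 Å, is shorter than that bond at the transition state of the 4-methoxyphenyl member, 2.47 Å. Within the methoxycarbonyl member, C3-S7 at the transition state of the methoxycarbonyl member, 2.40 Å, is longer than C2-S7, 2.27 Å. Within the 4-methoxyphenyl member, C3-S7 at the transition state of the 4-methoxyphenyl member, 2.47 Å, is longer than C2-S7, 2.15 Å. In terms of progress, at the transition state of the 4-methoxyphenyl member, C2-S7 is less advanced than C3-S7. Viewed along the whole path, the transition state is central in both members. At C2 itself, the charge on C2 at the transition state of the methoxycarbonyl member, -0.31 e, is more positive than that at the transition state of the 4-methoxyphenyl member, -0.35 e. The two members are about the same in the charge on C3 and the charge on S7, all at the transition state. The step ends with the diene and sulfur dioxide apart, and the reaction energy in electronic energy between the separate, relaxed molecules of the two sides at ωB97M-V/def2-TZVP//B3LYP-D3(BJ)/def2-SVP in the gas phase for the methoxycarbonyl member, 14.4 kcal/mol, is lower than that for the 4-methoxyphenyl member, 17.3 kcal/mol.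

Does the barrier go along with the C2-S7 distance at the transition state?

In this pair the lower barrier in electronic energy above the reactant at its lowest located minimum at ωB97M-V/def2-TZVP//B3LYP-D3(BJ)/def2-SVP in the gas phase goes with the longer C2-S7 distance at the transition state.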